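`[H]/N=[C:6](\[CH:3]=C)[CH2:4][C:2](=O)N=C`

Two bonds have to break, C4-C2 and C6-C3, and one new bond, C2-C3, forms. In the reactant `[H]/N=[C:6](\[CH:3]=C)[CH2:4][C:2](=O)N=C` the imine carbon C6 bears the vinyl carbon C3 and the methylene carbon C4, and C4 is joined to the carbonyl carbon C2. The vinyl group therefore leaves C6 and is taken up by C2, while C2 is released from C4. What remains of the imine part is the fragment `N=[C:6]=[CH2:4]`, in which C4-C6 rises to a double bond. The acyl part, now carrying the vinyl group on C2, is `C=N[C:2](=O)[CH:3]=C`. All of this happens in the same step, and at the saddle point the reacting atoms C2, C3, C6 and C4 form a ring of four atoms.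

The saddle point and the minima on both sides of it were optimised at B3LYP-D3(BJ)/def2-SVP in the gas phase. Every other level enters as a single point on those structures. Three questions are open. How high is the barrier of this exchange at the level of the geometries? What do the other levels give for it on the same structures? And what does the dispersion term contribute?

The convention comes before any energy: barriers are counted from the minimum at the reactant end of the path; unless something else is named they are given in electronic energy, in the gas phase, at B3LYP-D3(BJ)/def2-SVP. For the climb from `[H]/N=C(\C=C)CC(=O)N=C` to the four-membered saddle point, keeping the structures of the saddle point and of the minima on both sides as B3LYP-D3(BJ)/def2-SVP gave them, the barrier in electronic energy above the minimum at the reactant end of the path in the gas phase is 82.4 kcal/mol at B3LYP-D3(BJ)/def2-SVP, 83.8 kcal/mol at B3LYP/def2-SVP and 83.7 kcal/mol at M06-2X/def2-TZVP.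

The reaction energies are taken in the same order of levels. At the level of the geometries the fragmentation has a 26.2 kcal/mol reaction energy in electronic energy between the minima at the two ends of the path at B3LYP-D3(BJ)/def2-SVP in the gas phase. With the dispersion term left out, the calculation finds a 25.6 kcal/mol reaction energy in electronic energy between the minima at the two ends of the path at B3LYP/def2-SVP//B3LYP-D3(BJ)/def2-SVP in the gas phase. The third level gives a 24.6 kcal/mol reaction energy in electronic energy between the minima at the two ends of the path at M06-2X/def2-TZVP//B3LYP-D3(BJ)/def2-SVP in the gas phase.

Now the shifts of the barrier against the level of the geometries. As for the dispersion term, at B3LYP-D3(BJ)/def2-SVP, in electronic energy, the D3(BJ) dispersion term lowers the barrier, counted from the minimum at the reactant end of the path, by 1.4 kcal/mol. For the remaining level, set against B3LYP-D3(BJ)/def2-SVP, M06-2X/def2-TZVP//B3LYP-D3(BJ)/def2-SVP raises the barrier, counted from the minimum at the reactant end of the path, by 1.3 kcal/mol, both in electronic energy in the gas phase.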